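`C[C:5](=O)[CH2:4]/[N:1]=[N:2]/O`

C5-N2 has to be made and C4-C5 has to be broken in `C[C:5](=O)[CH2:4]/[N:1]=[N:2]/O>>C[C:5](=O)[N:2](O)[N:1]=[CH2:4]`. A class here gathers steps in which the same bonds change; in this step a carbon-nitrogen bond forms, a carbon-carbon bond breaks, a carbon-nitrogen single bond becomes a double bond and a nitrogen-nitrogen double bond becomes a single bond; its fellow members are steps that start from one molecule, from a public data set, recomputed here. The sorting looks at the changing bonds and at which of them share an atom, at nothing beyond in the molecule; the members hold up to 10 non-hydrogen atoms. The reactant is an open chain with seven non-hydrogen atoms: three carbons, two nitrogens and two oxygens. At one end, a methyl group stands on the carbonyl carbon C5, which carries its oxygen by a double bond. C5 is bonded to the methylene carbon C4, C4 is bonded to N1, and N1 is joined to N2 by a double bond. N2 carries a hydroxyl group. C4 bears two hydrogens and N1 bears none. The acetyl group, made up of C5 with its oxygen and its methyl group, is attached to carbon in the reactant and to nitrogen in the product. C4-C5 breaks, C5-N2 forms in the same step, C4-N1 rises to a double bond and N2-N1 drops to a single bond. C5, C4, N1 and N2 are the reacting atoms, and at the saddle point they form a ring of four atoms. The product is an isomer of the reactant: N2 now bears the acetyl group and the hydroxyl group, and C4 is a methylene end doubly bonded to N1. The two barriers are taken from the minimum at the reactant end of the path; one level serves throughout, B3LYP-D3(BJ)/def2-SVP in the gas phase, for geometries and harmonic frequencies too; in this class one molecule passes through the saddle point. A barrier with zero-point energy is the electronic barrier plus the change in the energy that vibrations retain at absolute zero. This step's barrier: 54.3 kcal/mol in electronic energy, 52.9 kcal/mol with zero-point energy; the correction is -1.4 kcal/mol. Counted over 31 of the class's steps, the correction has a median of -2.1 kcal/mol; the middle four fifths reach from -2.9 kcal/mol to -1.4 kcal/mol; the step told here lies at the upper end of that range. To estimate a further step of this class, take 2.1 kcal/mol off its electronic barrier and expect to be within 0.8 kcal/mol, as for at least four in five counted steps. For this step the median correction gives 52.2 kcal/mol, the computed barrier 52.9 kcal/mol: a gap of 0.7 kcal/mol, inside the margin.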